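Question: when `Cl[C:7]#[N+:2][O-:8]` adds across the ring double bond of `O=C1CC[CH:9]=[C:3]1Br`, which of the two orientations has which barrier, and in what do the two transition states differ?

Begin with the structures as drawn. The first partner is a chain of three reacting atoms: C7 bears a chlorine and is triply bonded to N2, N2 carries the formal positive charge, and O8 carries the formal negative charge. The second partner is a five-membered ring ketone. Its double bond joins C9 and C3. C3 bears the bromine and sits directly next to the carbonyl carbon, while C9 bears a hydrogen and is joined to a methylene group of the ring. The two alkene carbons are therefore unlike, and the chain has two unlike ends, so there are two ways to put them together.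

On path 1, C7-C9 forms and O8-C3 forms, which places the oxygen on the bromine-bearing carbon and gives `O=C1CC[C@H:9]2[C:7](Cl)=[N:2][O:8][C@@:3]12Br`. On path 2 the chain is turned round: C7-C3 forms and O8-C9 forms, the chlorine-bearing carbon goes to the bromine-bearing carbon, and the product is `O=C1CC[C@@H:9]2[O:8][N:2]=[C:7](Cl)[C@:3]12Br`. In either case the triple bond C7-N2 is drawn as a double bond in the product, the alkene bond drops to a single bond, and a new five-membered ring is fused to the old one. The reacting atoms form a ring of five atoms at each transition state.

Three things are open. How long are the two new bonds at each saddle point? Do they develop evenly? How high is each barrier?

Take the geometries one path at a time. The optimised saddle point has C7-C9 at 2.17 Å and O8-C3 at 2.54 Å at the transition state of path 1. With the chain turned round, the structure shows C7-C3 at 2.26 Å and O8-C9 at 2.24 Å at the transition state of path 2.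

Lengths of a carbon-carbon and a carbon-oxygen contact cannot be compared directly, and bond orders are the measure to use; bond orders are Wiberg bond orders in the IAO basis, at B3LYP-D3(BJ)/def2-SVP. For the oxygen-to-C3 orientation, C7-C9 is further along than O8-C3 at the transition state of path 1. For the other orientation, at the transition state of path 2, O8-C9 and C7-C3 are about equally far along. Expressed as one index, the synchronicity at the transition state of path 1, 0.66, is smaller than that at the transition state of path 2, 0.96. How far has bond formation come overall? Here the mean share of their change in bond order that the two forming bonds have made at the transition state of path 1, 22%, and that at the transition state of path 2, 26%, are about the same, and the transition state is early in both paths.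

Now the energies. For these, what follows is electronic energy at ωB97M-V/def2-TZVP on geometries from B3LYP-D3(BJ)/def2-SVP in the gas phase wherever nothing else is named, with each barrier counted from the separated molecules. Does the product side tell the two orientations apart? According to the calculation, the reaction energy in electronic energy between the separate, relaxed molecules of the two sides at ωB97M-V/def2-TZVP//B3LYP-D3(BJ)/def2-SVP in the gas phase on path 1, -54.2 kcal/mol, and that on path 2, -53.8 kcal/mol, are about the same. The barriers remain, counted from the common zero of the two free molecules: from path 1 to path 2 the barrier in electronic energy above the separated molecules at ωB97M-V/def2-TZVP//B3LYP-D3(BJ)/def2-SVP in the gas phase goes down by 1.9 kcal/mol, from 10.4 kcal/mol to 8.5 kcal/mol. On these barriers, path 2 is favoured over path 1, of the paths computed. How does the comparison look at the level of the geometries themselves? There the barrier in electronic energy above the separated molecules at B3LYP-D3(BJ)/def2-SVP in the gas phase on path 1, 4.3 kcal/mol, and that on path 2, 3.9 kcal/mol, are about the same.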